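Student: How high is the barrier of this step, and what does "the barrier" mean when one saddle point can carry several numbers?

Tutor: Start with the drawing: `COC(=O)[c:8]1o[cH:9][cH:3][cH:1]1.CC/[CH:2]=[N:7]/C>>CC[C@@H:2]1[C@:8]2(C(=O)OC)O[C@@H:9]([CH:3]=[CH:1]2)[N:7]1C`. On the left, the ester group sits on C8, a ring carbon next to the ring oxygen, and C9 on the far side of that oxygen carries only hydrogen. In the imine, C2 bears an ethyl group and N7 a methyl group. C8 joins C2 and C9 joins N7, so two bonds form and the ring oxygen ends up as a bridge. C2-N7 drops to a single bond, C1-C3 rises to a double bond, and C8-C1 and C3-C9 drop to single bonds.

As drawn, from left to right, this step is a hetero-Diels-Alder reaction of a diene with a heterodienophile.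

The forecaster reasoned that the furan ring would be a reluctant diene because it would have to give up its aromatic character. An imine with only alkyl groups on C2 and N7 should be a weak partner. The ester on C8 was thought to pull electron density from the diene, which would not help. From all this one would expect a hard climb. The forecaster reasoned that two new sigma bonds would outweigh the lost pi bonds, the lost furan ring and the cost of the oxygen bridge. It expected a step that ends below its start.

Now for numbers: unless the sentence names something else, read every energy as electronic energy at ωB97M-V/def2-TZVP on geometries from B3LYP-D3(BJ)/def2-SVP in the gas phase and every barrier as measured from the separated molecules. The climb comes out as a 28.3 kcal/mol barrier in electronic energy above the separated molecules at ωB97M-V/def2-TZVP//B3LYP-D3(BJ)/def2-SVP in the gas phase. As to that climb, the blind forecast of 30.0 kcal/mol for the barrier in electronic energy above the separated molecules at ωB97M-V/def2-TZVP//B3LYP-D3(BJ)/def2-SVP in the gas phase lies 1.7 kcal/mol over the calculated value and counts as a hit.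

So much for one zero. The two partners can also settle into a complex, and the count from there shows a 33.9 kcal/mol barrier in electronic energy above the complex of the two partners at ωB97M-V/def2-TZVP//B3LYP-D3(BJ)/def2-SVP in the gas phase.

The level that supplied the geometries has its own gap between the two zeros. Counted from the complex of the two partners the barrier in electronic energy at B3LYP-D3(BJ)/def2-SVP in the gas phase is 7.7 kcal/mol higher than counted from the separated molecules. One caution: in a basis of this size each partner borrows the other's basis functions once the two are close, which lowers the complex and the transition state by a few kcal/mol against the separated molecules (basis-set superposition).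

Next, hold the zero at the separated molecules, keep the geometries, and change only the method. In that comparison, on the geometries optimised at B3LYP-D3(BJ)/def2-SVP, the saddle point's and those of the minima on both sides, the barrier in electronic energy above the separated molecules in the gas phase comes to 26.0 kcal/mol at B3LYP-D3(BJ)/def2-SVP, 36.4 kcal/mol at B3LYP/6-31G(d), 30.5 kcal/mol at B3LYP-D3(BJ)/def2-TZVP, 31.4 kcal/mol at ωB97X-D/def2-TZVP and 28.3 kcal/mol at ωB97M-V/def2-TZVP. Each entry can also be read as a shift from the geometry's own level. Set against B3LYP-D3(BJ)/def2-SVP, B3LYP/6-31G(d)//B3LYP-D3(BJ)/def2-SVP raises the barrier, counted from the separated molecules, by 10.4 kcal/mol; both barriers are in electronic energy in the gas phase. In the same way, set against B3LYP-D3(BJ)/def2-SVP, B3LYP-D3(BJ)/def2-TZVP//B3LYP-D3(BJ)/def2-SVP raises the barrier, counted from the separated molecules, by 4.5 kcal/mol; both barriers are in electronic energy in the gas phase. Likewise, set against B3LYP-D3(BJ)/def2-SVP, ωB97X-D/def2-TZVP//B3LYP-D3(BJ)/def2-SVP raises the barrier, counted from the separated molecules, by 5.4 kcal/mol; both barriers are in electronic energy in the gas phase.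

That leaves the place where the step leads. The path closes with a 5.2 kcal/mol reaction energy in electronic energy between the minima at the two ends of the path at ωB97M-V/def2-TZVP//B3LYP-D3(BJ)/def2-SVP in the gas phase. The separate molecules show a 0.4 kcal/mol reaction energy in electronic energy between the separate, relaxed molecules of the two sides at ωB97M-V/def2-TZVP//B3LYP-D3(BJ)/def2-SVP in the gas phase. The geometry's own level gives a 12.5 kcal/mol reaction energy in electronic energy between the minima at the two ends of the path at B3LYP-D3(BJ)/def2-SVP in the gas phase. The blind forecast of -7.0 kcal/mol for the reaction energy in electronic energy between the separate, relaxed molecules of the two sides at ωB97M-V/def2-TZVP//B3LYP-D3(BJ)/def2-SVP in the gas phase lies 7.4 kcal/mol under the calculated value.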